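`CC(C)(C)[C:3]1=[CH:7][CH2:4][S:1](=O)(=O)[CH2:6][CH:10]=[CH:9]1`

I look at the groups first. S1 carries two oxygens and stands between two methylene carbons, C4 and C6. C3 carries the tert-butyl group. C3 is double-bonded to C7, and C9 is double-bonded to C10. Here is the step as drawn: `CC(C)(C)[C:3]1=[CH:7][CH2:4][S:1](=O)(=O)[CH2:6][CH:10]=[CH:9]1>>CC(C)(C)/[C:3]([CH:7]=[CH2:4])=[CH:9]/[CH:10]=[CH2:6].O=[S:1]=O`. I walk round the ring: C3, C7, C4, S1, C6, C10, C9. That makes seven ring atoms.

As drawn, from left to right, this step is a cheletropic loss of sulfur dioxide from a 2,7-dihydrothiepine 1,1-dioxide to a hexa-1,3,5-triene whose middle double bond is cis along the chain.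

Now I go through the bonds. C4-S1 breaks. C6-S1 breaks. Sulfur leaves with both its oxygens. C4-C7 rises to a double bond. C10-C6 rises to a double bond. C3-C9 rises to a double bond. C7-C3 drops to a single bond. C9-C10 drops to a single bond. The tert-butyl group stays on C3.

That settles the bonds. I turn to energies. I take the saddle point and the minima on both sides as optimised at B3LYP-D3(BJ)/def2-SVP in the gas phase. Every other level is a single point on those geometries. What follows is electronic energy at B3LYP-D3(BJ)/def2-SVP in the gas phase wherever nothing else is named, with each barrier counted from the reactant at its lowest located minimum.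

I have three questions. What shift comes with each other level? How high is the barrier at each level? What is the reaction energy at each level?

I go level by level, starting with the name closest to the geometry's own. In electronic energy in the gas phase, the change from B3LYP-D3(BJ)/def2-SVP to B3LYP/6-31G(d)//B3LYP-D3(BJ)/def2-SVP moves the barrier, counted from the reactant at its lowest located minimum, by 0.6 kcal/mol, which counts as about the same. I write that down and change the functional and the basis set. Next, in electronic energy in the gas phase, the change from B3LYP-D3(BJ)/def2-SVP to M06-2X/def2-TZVP//B3LYP-D3(BJ)/def2-SVP raises the barrier, counted from the reactant at its lowest located minimum, by 14.3 kcal/mol. I change both names once again. Then, in electronic energy in the gas phase, the change from B3LYP-D3(BJ)/def2-SVP to ωB97X-D/6-311+G(d,p)//B3LYP-D3(BJ)/def2-SVP raises the barrier, counted from the reactant at its lowest located minimum, by 11.2 kcal/mol.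

That answers the shifts. Now I want the barriers themselves, with the geometry's own level at the head and the others in the same sequence. With the saddle point and the minima on both sides kept as optimised at B3LYP-D3(BJ)/def2-SVP, the barrier in electronic energy above the reactant at its lowest located minimum in the gas phase comes to 22.1 kcal/mol at B3LYP-D3(BJ)/def2-SVP, 22.7 kcal/mol at B3LYP/6-31G(d), 36.4 kcal/mol at M06-2X/def2-TZVP and 33.3 kcal/mol at ωB97X-D/6-311+G(d,p).

Now the two sides of the equation. They are the ring `CC(C)(C)C1=CCS(=O)(=O)CC=C1` on the left, and the triene `C=C/C=C(\C=C)C(C)(C)C` with sulfur dioxide `O=S=O` on the right. I start from a reaction energy in electronic energy between the separate, relaxed molecules of the two sides at B3LYP-D3(BJ)/def2-SVP in the gas phase that comes to 16.5 kcal/mol. I write beside it a reaction energy in electronic energy between the separate, relaxed molecules of the two sides at B3LYP/6-31G(d)//B3LYP-D3(BJ)/def2-SVP in the gas phase that comes to 10.6 kcal/mol. Then I note a reaction energy in electronic energy between the separate, relaxed molecules of the two sides at M06-2X/def2-TZVP//B3LYP-D3(BJ)/def2-SVP in the gas phase that comes to 24.1 kcal/mol. I close with a reaction energy in electronic energy between the separate, relaxed molecules of the two sides at ωB97X-D/6-311+G(d,p)//B3LYP-D3(BJ)/def2-SVP in the gas phase that comes to 19.6 kcal/mol.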